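Which bonds have to be made and broken, and between which labelled atoms, in `CC(C)(C)/[CH:8]=[C:1](/[CH+][CH:6]=[CH2:4])C(F)(F)F>>CC(C)(C)[C@H:8]1[CH2:4][CH+:6]C=[C:1]1C(F)(F)F`? As drawn, from left to right, this step is a 4 pi electrocyclic ring closure of a pentadienyl cation. One bond has to be made: C4-C8. No bond breaks outright. C4-C6 drops to a single bond, and C1-C8 drops to a single bond.

What do you have at the start? The reactant is an open chain of five carbons, with two double bonds and a formal positive charge on the carbon in the middle, the one carbon of the chain that carries no label. Walk along it from one end. C4 is a methylene end, with two hydrogens, and it is double-bonded to C6. C6 bears one hydrogen and is joined to the charged carbon, which bears one hydrogen as well. On the other side of that carbon stands C1. What sits on C1? A trifluoromethyl group, and no hydrogen. C1 is double-bonded to C8, the other end of the chain, and C8 bears one hydrogen and a tert-butyl group. The two atoms that have to meet, C4 and C8, are therefore the two ends of the chain.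

And what is new in the product, `CC(C)(C)[C@H:8]1[CH2:4][CH+:6]C=[C:1]1C(F)(F)F`? It holds a five-membered carbon ring. In that ring C8 is a stereocentre with its tert-butyl group and one hydrogen, C4 is a methylene joined to both C6 and C8, the formal positive charge is drawn on C6, and a double bond now links C1, with its trifluoromethyl group, to the carbon that carried the charge in the reactant.

Barriers from the reactant at its lowest located minimum, in electronic energy, in the gas phase, on geometries optimised at B3LYP-D3(BJ)/def2-SVP. From B3LYP/def2-SVP to B3LYP-D3(BJ)/def2-SVP this step's barrier goes from 13.0 kcal/mol to 10.1 kcal/mol: by -2.9 kcal/mol. Eight of ten of the 188 steps of its class computed alike show a move between -2.4 kcal/mol and -0.2 kcal/mol, with a median of -1.3 kcal/mol: this step lies under the lower end of that span. A next step of this class computed alike: its barrier at B3LYP/def2-SVP plus the class's median, give or take 1.1 kcal/mol, is what to expect at B3LYP-D3(BJ)/def2-SVP: it held in eight of ten or more of these steps. On this step itself 13.0 kcal/mol with the median added gives 11.7 kcal/mol, 1.6 kcal/mol from the 10.1 kcal/mol at B3LYP-D3(BJ)/def2-SVP: outside that allowance; without the median added the miss is 2.9 kcal/mol; this step is itself among the 188 steps counted.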